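`N#CC[C:1]#[N+:2][S-:6].CC[C:7](C1CC1)=[O:5]`

The bonds to make are C1-O5 and S6-C7, and the bonds that stay but change order are C1-N2 and O5-C7, all in `N#CC[C:1]#[N+:2][S-:6].CC[C:7](C1CC1)=[O:5]>>CC[C@@:7]1(C2CC2)[S:6][N:2]=[C:1](CC#N)[O:5]1`. As drawn, from left to right, this step is a 1,3-dipolar cycloaddition of a nitrile sulfide to a carbonyl group.

Notes for later, one molecule at a time. The nitrile sulfide `N#CC[C:1]#[N+:2][S-:6]` has a chain of three reacting atoms: C1, N2, S6. C1 is joined to N2 by a triple bond and carries a methylene group, and that methylene carbon carries a cyano group. N2 has the formal positive charge. S6 has the formal negative charge and no other neighbour. The cyano group is a bystander: none of its atoms is labelled.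

The partner `CC[C:7](=[O:5])C1CC1` is a ketone. Its carbonyl carbon C7 is double-bonded to O5 and has two carbon groups, an ethyl group and a cyclopropyl group, the second being a three-membered ring joined through one of its carbons. Neither group has a labelled atom.

Now the connections. O5 of the ketone bonds to C1, and S6 bonds to C7, so the two ends of the chain meet the two ends of the carbonyl group. C1-N2 goes from triple to double as drawn. O5-C7 drops to a single bond. No atom leaves, and both formal charges are gone in the product `CC[C@:7]1(C2CC2)[O:5][C:1](CC#N)=[N:2][S:6]1`. What is new in it is a five-membered ring of C1, N2, S6, C7 and O5. C1 now bears O5, the double bond to N2 and the methylene group. C7 now bears O5, S6, the ethyl group and the cyclopropyl group, and it is drawn with one defined configuration.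

Geometries from B3LYP-D3(BJ)/def2-SVP; on them electronic energies in the gas phase, barriers from the separated molecules. This step's barrier is 11.7 kcal/mol at B3LYP/def2-SVP and 2.0 kcal/mol at B3LYP-D3(BJ)/def2-SVP: it moves by -9.7 kcal/mol. In its class, 42 steps computed alike, the same change comes to -7.5 kcal/mol in the median and to between -8.9 kcal/mol and -5.9 kcal/mol in eight of ten: this step lies under the lower end of that span. The barrier at B3LYP/def2-SVP with the class's median added came within 1.6 kcal/mol of the barrier at B3LYP-D3(BJ)/def2-SVP in eight of ten or more of these steps: allow for as much on a next step of the class. On this step itself 11.7 kcal/mol with the median added gives 4.2 kcal/mol, 2.2 kcal/mol from the 2.0 kcal/mol at B3LYP-D3(BJ)/def2-SVP: outside that allowance; taken as it is, the barrier at B3LYP/def2-SVP misses that at B3LYP-D3(BJ)/def2-SVP by 9.7 kcal/mol; this step is itself among the 42 steps counted.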